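The forecaster had the drawn structures, the bonds that change, the level and the medium in front of it; it had no number from the calculation. The step on the page is `COC(=O)c1ccc([C:7](=[CH2:4])[CH2:5][Se@:6](C)=[O:1])cc1>>COC(=O)c1ccc([C:7]([CH2:4][O:1][Se:6]C)=[CH2:5])cc1`. The step drawn here, read from left to right, is a [2,3]-sigmatropic rearrangement of an allylic sulfoxide or selenoxide (the Mislow-Evans type).

I read the drawing the way I read any scheme. On the left, selenium Se6 carries a methyl group, the oxygen O1 and the methylene carbon C5. C5 sits on C7, and C7 carries the terminal methylene C4 through a double bond, plus a benzene ring with a methyl ester at the para position. On the right, O1 sits between C4 and Se6, selenium keeps its methyl group, and C5 is now the terminal methylene on C7. So C4-O1 forms and C5-Se6 breaks. C7-C5 rises to a double bond, C4-C7 drops to a single bond, and Se6-O1 drops to a single bond. The reacting atoms O1, Se6, C5, C7 and C4 make a ring of five atoms at the transition state.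

The forecaster reasoned that one sigma bond would break and one would form while the pi system relocated, and it expected no charged intermediate. It thought the bond from selenium to carbon weak and long, and it reasoned that stretching that bond should be cheap. It pictured the selenoxide oxygen as strongly polarized and ready to attack the alkene end. The forecaster argued that passing from selenoxide to product should be strongly downhill. It concluded that the transition state should come early, with the forming bond still long and the breaking bond stretched only in part. The forecaster guessed one figure for the barrier and one distance for each of the two bonds.

Now the calculation. Energies are given in electronic energy at M06-2X/def2-TZVP//B3LYP-D3(BJ)/def2-SVP in the gas phase and a barrier is counted from the minimum at the reactant end of the path, unless something else is named. The step as a whole comes out with a reaction energy that comes to -15.7 kcal/mol between the minima at the two ends of the path, in electronic energy at M06-2X/def2-TZVP//B3LYP-D3(BJ)/def2-SVP in the gas phase. The climb to the saddle point is the next question. On the geometries optimised at B3LYP-D3(BJ)/def2-SVP, the saddle point's and those of the minima on both sides, the barrier in electronic energy above the minimum at the reactant end of the path in the gas phase comes to 8.6 kcal/mol at B3LYP-D3(BJ)/def2-SVP, 10.9 kcal/mol at PBE0-D3(BJ)/def2-SVP, 16.2 kcal/mol at ωB97M-V/def2-TZVP, 14.4 kcal/mol at ωB97X-D/def2-SVP and 16.2 kcal/mol at M06-2X/def2-TZVP. The blind forecast of 16.0 kcal/mol for the barrier in electronic energy above the minimum at the reactant end of the path at M06-2X/def2-TZVP//B3LYP-D3(BJ)/def2-SVP in the gas phase turned out 0.2 kcal/mol too low, which counts as a hit.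

Next, the new carbon-oxygen contact. The product carries a C4-O1 distance of 1.42 Å at the product end of the path, and the saddle point carries a C4-O1 distance of 2.09 Å at the transition state. The forecast of 2.15 Å for C4-O1 turned out 0.06 Å too long, which counts as a hit.

On the selenium side, the optimised reactant has a C5-Se6 distance of 2.03 Å at the reactant end of the path, and the saddle point has a C5-Se6 distance of 2.46 Å at the transition state. The forecast of 2.35 Å for C5-Se6 turned out 0.11 Å too short, which counts as a hit.

The next thing to read is how the bonding is shared out. By bond order is meant the Wiberg bond order in the IAO basis, by charge the IAO charge, at B3LYP-D3(BJ)/def2-SVP. For the two bonds drawn as forming and breaking, the saddle point has a bond order of 0.35 for C4-O1 at the transition state and a bond order of 0.44 for C5-Se6. The three bonds around them carry a bond order of 1.35 for C7-C5, a bond order of 1.46 for C4-C7 and a bond order of 1.17 for Se6-O1.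

Selenium carries a charge of 1.09 e on Se6 at the reactant end of the path and a charge of 0.77 e on Se6 at the transition state. The oxygen carries a charge of -0.86 e on O1 at the reactant end of the path and a charge of -0.71 e on O1 at the transition state.

That leaves the position of the saddle point on the path. C4-O1 has covered 34% of the way to its product bond order, and C5-Se6 has covered 45% of the way to its product bond order. The two forming and breaking bonds have made 39% of their change in bond order on average, with a synchronicity of 0.86 at the transition state. The blind forecast that the transition state would be early holds: the saddle point is early.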